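`CC(=O)[C:3]([CH-:8][N+:5](C)=[CH2:9])=[C:1](C)[CH3:7]>>CC(=O)/[C:3](=[CH:8]/[N:5](C)[CH3:9])[C:1](C)=[CH2:7]`

`CC[C:3]([CH-:8][N+:5](C)=[CH2:9])=[C:1](C)[CH3:7]>>CC/[C:3](=[CH:8]/[N:5](C)[CH3:9])[C:1](C)=[CH2:7]`

As drawn, from left to right, either reaction is a [1,6] shift of hydrogen from a methyl group, cis to the dipole on the far carbon of the vinyl group, to the methylene end of a vinyl azomethine ylide, giving an N-methyl-1-aminodiene.

In both reactions the same six-atom chain runs C9, N5, C8, C3, C1, C7, and the same hydrogen, H7, starts on C7. Each reactant carries a formal positive charge on N5 and a formal negative charge on C8. N5 also bears a methyl group, and C1 bears a methyl group beside the methyl carbon C7. C9 is a methylene end doubly bonded to N5, and C3 is doubly bonded to C1. H7-C7 breaks and H7-C9 forms. C7-C1 rises to a double bond, C3-C8 rises to a double bond, C1-C3 drops to a single bond, and N5-C9 drops to a single bond. One group differs: C3 bears an acetyl group, joined through its carbonyl carbon, in the acetyl member and an ethyl group in the ethyl member. C3 gains no bond and loses none, and it stands two bonds from C7 and three from C9; its bonds to C1 and C8 are among those that change order. Each product is a neutral diene with a dimethylamino group on C8, and C9 has become one of the two methyl groups on N5.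

Every barrier below is computed at B3LYP-D3(BJ)/def2-SVP in the gas phase; one set of geometries, from B3LYP-D3(BJ)/def2-SVP, serves both kinds of energy, and the harmonic frequencies come from there too; the two barriers have the same kind of zero: the reactant at its lowest located minimum; a gap is called only where it is larger than 1.0 kcal/mol; for the free energies every molecule counts as an ideal gas at 1 atm and 298.15 K. In electronic energy the calculation gives 2.8 kcal/mol for the acetyl member and 4.1 kcal/mol for the ethyl member: the acetyl member has the lower barrier, by 1.3 kcal/mol. In free energy the barrier is 3.0 kcal/mol for the acetyl member and 3.3 kcal/mol for the ethyl member: 0.3 kcal/mol apart, and so too close to call. Between electronic energy and free energy the two barriers move by +0.2 kcal/mol (the acetyl member) and -0.8 kcal/mol (the ethyl member); the ethyl member's barrier less the acetyl member's makes a gap of +1.3 kcal/mol before the change and of +0.3 kcal/mol after, a move of 1.0 kcal/mol. Taking the counted pairs of the class together, 41 pairs of 49 reactions, 0.5 kcal/mol is the median size of a barrier's move and 0.4 kcal/mol that of a gap's; eight of ten gaps move by 1.0 kcal/mol or less; where the gap is called in electronic energy, in 23 pairs, the order holds in free energy in 17, turns in none and is too close to call in 6; this pair is one of those counted. Turning to a further pair of the class, the gap in free energy is usually found within 1.0 kcal/mol of the gap in electronic energy; the barriers themselves move somewhat further: 0.5 kcal/mol in the median against 0.4 kcal/mol, less than twice as far; these numbers leave aside how near the harmonic treatment comes to the truth. With 1.0 kcal/mol, the move of this pair's gap lies within the allowance of 1.0 kcal/mol; and the order that is called in electronic energy cannot be called in free energy.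

How often such an estimate holds was counted on some computed cases of the class; for further cases it may hold less often.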